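A: The forecaster thought first of the two drawn structures and of what must move between them. They are these: `c1ccc(-[c:7]2[cH:6]cc[c:8]([O:2][CH2:4][CH:5]=[CH2:3])[cH:11]2)cc1>>C1=C[CH:6]=[C:7](c2ccccc2)[C@@H:11]([CH2:3][CH:5]=[CH2:4])[C:8]1=[O:2]`.

B: What kind of step is it?

A: As drawn, from left to right, this step is a Claisen-type [3,3]-sigmatropic rearrangement of an allyl vinyl or allyl aryl ether, sulfide or amine.

B: Read the bonds off the drawing for me.

A: C11-C3 forms and O2-C4 breaks. O2 sits on C8, and C11 is the ring carbon between C8 and C7, which bears the phenyl group. C8-O2 rises to a double bond. C4-C5 rises to a double bond as well, and C5-C3 drops to a single bond. The ring of six carbons stays whole, with a ketone at C8 and the new three-carbon chain on C11.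

B: What did the forecaster make of the ring?

A: The forecaster reasoned that the ring must give up its aromatic stabilization in the dienone and that this should raise the barrier above that of a purely aliphatic shift. It thought that the loss would be only partly felt at the transition state.

B: And the phenyl group on C7?

A: The forecaster thought that this group would hinder the incoming C3 and add a cost to the chair. It reasoned that the same group would also spread out the partial positive character on the ring and repay part of that cost.

B: What look did it give the transition state?

A: The forecaster pictured both partial bonds roughly midway between full bonds and separated fragments. It reasoned that the dienone character would be only partly built up, and it concluded that the transition state would be central.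

B: Start with the geometry. What does the forming bond look like in the calculation?

A: The computed path has C11-C3 measuring 1.57 Å at the product end of the path and C11-C3 measuring 2.20 Å at the transition state. The forecast of 2.25 Å for C11-C3 turned out 0.05 Å too long, which counts as a hit.

B: And the breaking bond?

A: Here the calculation has O2-C4 measuring 1.42 Å at the reactant end of the path and O2-C4 measuring 2.11 Å at the transition state. The forecast of 2.15 Å for O2-C4 turned out 0.04 Å too long, which counts as a hit.

B: Which atoms make up the saddle point's ring, and what moves in it?

A: The six atoms O2, C8, C11, C3, C5 and C4 form that ring, in the chair form. The structure carries a single imaginary frequency of 383i cm-1. C11-C3 makes up 48% of the stretching of the two forming and breaking bonds in the imaginary mode, and O2-C4 makes up 52% of the stretching of the two forming and breaking bonds in the imaginary mode.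

B: How high does the climb go?

A: Here the level is ωB97M-V/def2-TZVP//B3LYP-D3(BJ)/def2-SVP in the gas phase, energies are told in electronic energy and a barrier is measured from the reactant at its lowest located minimum, save where something else is named. The calculation gives a 39.5 kcal/mol barrier above the reactant at its lowest located minimum, in electronic energy at ωB97M-V/def2-TZVP//B3LYP-D3(BJ)/def2-SVP in the gas phase. The blind forecast of 33.0 kcal/mol for the barrier in electronic energy above the reactant at its lowest located minimum at ωB97M-V/def2-TZVP//B3LYP-D3(BJ)/def2-SVP in the gas phase turned out 6.5 kcal/mol too low.

B: And the other end of the step?

A: The whole step comes with a reaction energy of 8.2 kcal/mol between the reactant and the product, each at its lowest located minimum, in electronic energy at ωB97M-V/def2-TZVP//B3LYP-D3(BJ)/def2-SVP in the gas phase.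

B: Back to the saddle point. How far have the bonds come?

A: The charges are IAO charges and the bond orders are of Wiberg's kind, in the IAO basis, at B3LYP-D3(BJ)/def2-SVP. The two bonds of the drawing stand with C11-C3 with a bond order of 0.37 at the transition state and O2-C4 with a bond order of 0.30. C11-C3 has covered 40% of the way to its product bond order, and O2-C4 has covered 68% of the way to its product bond order.

B: And the bonds around them?

A: The computed structure shows C8-O2 with a bond order of 1.43 and C4-C5 with a bond order of 1.51. Next come C5-C3 with a bond order of 1.43 and C11-C8 with a bond order of 1.18. The remaining pair in the ring of carbons is C7-C11 with a bond order of 1.22 and C6-C7 with a bond order of 1.51.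

B: What of the charges at the two ends of the breaking bond?

A: The calculation places -0.33 e on O2 at the reactant end of the path and -0.45 e on O2 at the transition state. The neighbouring carbon comes with -0.04 e on C4 at the reactant end of the path and -0.15 e on C4 at the transition state.

B: Where does all that leave the transition state?

A: O2-C4 is further along than C11-C3 at the transition state, and along the path O2-C4 changes before C11-C3. The path runs in one stage. On average the two forming and breaking bonds stand at 54% of their change in bond order at the transition state. The blind forecast that the transition state would be central holds: the transition state is central.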